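`[Pd+:2](<-[OH:4][B-:3](O)([c:6]1ccc(F)cc1)O)(<-[P:1](C(C)(C)C)(C(C)(C)C)C(C)(C)C)[c:5]1c(c2c(cc1)cccc2)/C=C/[C@H]1OC(=O)C[C@@H](C1)O`

We begin with what stays put on both sides of the arrow: Pd2 keeps C5 of the naphthalene ring, whose neighbouring ring carbon holds the alkenyl arm and its six-membered lactone with a free hydroxyl group, and P1 and O4 stay on the metal too. Here is the step on our board: `[Pd+:2](<-[OH:4][B-:3](O)([c:6]1ccc(F)cc1)O)(<-[P:1](C(C)(C)C)(C(C)(C)C)C(C)(C)C)[c:5]1c(c2c(cc1)cccc2)/C=C/[C@H]1OC(=O)C[C@@H](C1)O>>[Pd:2](<-[P:1](C(C)(C)C)(C(C)(C)C)C(C)(C)C)(<-[OH:4][B:3](O)O)([c:5]1c(/C=C/[C@H]2OC(=O)C[C@@H](C2)O)c2c(cc1)cccc2)[c:6]1ccc(cc1)F`. The neural network potential OrbMol v2 gave both geometries and energies. P1 belongs to tri-tert-butylphosphine. Before the arrow, Pd2 carries a positive charge and B3 a negative one, and B3 holds four groups: O4, further hydroxyl groups on its other two oxygens, and C6 of an aryl ring with fluorine para to C6. At the start C6 is bound to B3 and already reaches the fourth site on Pd2. What happens here is a transmetalation from a bound boronate. C6 leaves B3 for Pd2. After the arrow, both charges are gone, B3 holds its three oxygens alone, and O4 links B3 to Pd2.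

The forecaster read the start as a pre-organised four-membered ring of Pd2, O4, B3 and C6, which needed little reorganisation. It reasoned that the electron-rich bond from boron to carbon was already long, and that the electrophilic metal had only to pull C6 from a loose contact into a true sigma bond while B3 relaxed towards trigonal geometry. With O4 staying bound as a hinge and no ligand leaving, it looked for a modest barrier, kept from vanishing by ring strain, by the crowding from the tert-butyl groups and the alkenyl arm, and by the weaker nucleophile that the fluoroaryl group makes. It placed the saddle point early to central, with C6 almost bonded to palladium and the bond to boron well stretched. For the end it counted the lost charge separation, the neutral boric acid and a strong palladium-aryl bond in favour, and against them the weak donor O4 and an aryl group facing the phosphine, a poor pairing. It settled on a moderately downhill step.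

Now we fill in the board. Counting starts at the starting form, in gas-phase electronic energy, if nothing else is said. The calculation shows a barrier of 9.3 kcal/mol in electronic energy. The barrier comes from a single initial conformer. On the barrier in electronic energy the forecaster gave 9.0 kcal/mol, which is 0.3 kcal/mol too low. Alongside it we write a free energy barrier of 7.9 kcal/mol at 298 K (low modes after Grimme) and 14.0 kcal/mol in electronic energy for the reverse step. The potential approximates ωB97M-V with def2-TZVPD. What pairs with what across the metal at the top of the climb? At the transition state the four atoms on Pd2 pair off, C6 across from P1 and O4 across from C5. We chalk up the bonds in the order the step uses them. Pd2-C6 is 2.12 Å in the transition state, against 2.35 Å at the start and 2.01 Å at the end. The guess of 2.20 Å for the forming bond at the transition state came out 0.08 Å too long. C6-B3 runs from 1.65 Å at the start to 2.00 Å in the transition state. The guess of 1.90 Å for the breaking bond at the saddle point lay 0.10 Å too short. The oxygen link and the other metal contacts come next. At the saddle point B3-O4 reads 1.47 Å; it is 1.55 Å at the start and 1.40 Å at the end. At the start Pd2-O4 is 2.17 Å, at the saddle point 2.21 Å, and Pd2-C5 is 1.99 Å at the transition state, against 1.97 Å at the start and 2.00 Å at the end. Pd2-P1 moves from 2.39 Å at the start to 2.45 Å in the transition state and to 2.55 Å at the end. The angle C5-Pd2-O4 is 162° at the start, 159° at the transition state and 159° at the end. No further arrangement of the groups round palladium was computed. The last column on our board compares the two ends of the arrow. The step ends 4.7 kcal/mol below its start in electronic energy, and in free energy at 298 K, end minus start is -6.5 kcal/mol. The guess of -15.0 kcal/mol for end minus start in electronic energy lay 10.3 kcal/mol too low.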